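Start with what you can see in `C[c:7]1[n:9][n:8](-c2cccc(Cl)c2)[c:3](=O)[o:2]1>>C[C:7]#[N+:9][N-:8]c1cccc(Cl)c1.O=[C:3]=[O:2]`: a methyl group sits on C7, and a chlorophenyl group sits on N8, with its chlorine meta to the carbon bonded to N8. The step drawn here, read from left to right, is a loss of carbon dioxide from a 1,3,4-oxadiazol-2(3H)-one to a nitrile imine.

What else is attached at the reacting atoms? C3 carries a carbonyl oxygen, the one oxygen of the reactant outside the ring. N9 carries no substituent, and O2 is a bridge, bonded to C3 and to C7.

The reactant is a five-membered heterocycle with an aryl group attached. Walk round it with me: C7, N9, N8, C3, O2, and back to C7. Written with localised bonds, C7-N9 is the double bond of the ring, and N9-N8, N8-C3, C3-O2 and O2-C7 are single bonds.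

Which bonds have to go? Two bonds break: C7-O2 and N8-C3. Cutting those two opens the ring in two places and divides it into two fragments. One fragment holds C3, O2 and the carbonyl oxygen; the other holds C7, N9, N8 and both substituents.

What is new in the products? In the carbon dioxide, C3-O2 rises to a double bond, so C3 now bears two double bonds, one to each oxygen. In the other product, C7-N9 becomes a triple bond, with the methyl group on C7 and a positive formal charge on N9, while N8 bears its aryl group and a negative formal charge.

Both barriers are electronic energies in the gas phase, counted from the reactant at its lowest located minimum, on geometries from B3LYP-D3(BJ)/def2-SVP. This step's barrier reads 53.8 kcal/mol at B3LYP-D3(BJ)/def2-SVP and 59.4 kcal/mol at ωB97M-V/def2-TZVP, a move by +5.6 kcal/mol. For that change the class's median is +5.6 kcal/mol over 54 steps computed alike; eight of ten lie between +5.1 kcal/mol and +6.7 kcal/mol; this step lies inside that span. In eight of ten or more of these steps the class's median, added to the barrier at B3LYP-D3(BJ)/def2-SVP, gave the barrier at ωB97M-V/def2-TZVP to within 1.1 kcal/mol: on a next step of the class computed alike allow for that much. On this step itself 53.8 kcal/mol with the median added gives 59.4 kcal/mol, 0.0 kcal/mol from the 59.4 kcal/mol at ωB97M-V/def2-TZVP: within that allowance; with nothing added the two barriers lie 5.6 kcal/mol apart; this step is itself among the 54 steps counted.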